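A: On seeing `CC(=O)c1c[c:1]([N:2]=[N+:9]=[N-:7])[n:8]cn1>>CC(=O)c1c[c:1]2[n:2][n:9][n:7][n:8]2cn1` the forecaster reasoned that the terminal azide nitrogen N7 would swing toward the ring nitrogen N8.

B: What exactly is drawn?

A: On the left a six-membered ring with two ring nitrogens carries an acetyl group and an azide chain. The chain stands on C1 and runs N2, N9, N7. N8 is the ring nitrogen bonded to C1. The bond drawn as new is N8-N7. On the right a five-membered ring is fused to the six-membered one.

B: Name the step.

A: As drawn, from left to right, this step is an azide-tetrazole ring closure.

B: What did the forecaster make of the ring?

A: It reasoned that the electron-poor ring and the acetyl group would make N8 a weak donor. That should raise the barrier somewhat.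

B: And the geometry?

A: The forecaster judged the geometry ideal, with N7 held close to N8 in the syn conformer. It expected a short approach with no penalty beyond the syn-anti preference.

B: Where along the path did it put the saddle point?

A: The forecaster reasoned that the forming bond would lie roughly midway between the starting separation and the final single bond. It concluded that the transition state would be central.

B: Now the height of the climb. How do we count it?

A: Barriers are counted from the reactant at its lowest located minimum; unless something else is named they are given in electronic energy, in the gas phase, at ωB97M-V/def2-TZVP//B3LYP-D3(BJ)/def2-SVP.

B: How high is it, then?

A: For closing this ring, the calculation gives a barrier in electronic energy above the reactant at its lowest located minimum at ωB97M-V/def2-TZVP//B3LYP-D3(BJ)/def2-SVP in the gas phase that comes to 21.3 kcal/mol. The blind forecast of 23.0 kcal/mol for the barrier in electronic energy above the reactant at its lowest located minimum at ωB97M-V/def2-TZVP//B3LYP-D3(BJ)/def2-SVP in the gas phase came out 1.7 kcal/mol too high, which counts as a hit.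

B: And the energy between the two sides?

A: Next comes a reaction energy in electronic energy between the separate, relaxed molecules of the two sides at ωB97M-V/def2-TZVP//B3LYP-D3(BJ)/def2-SVP in the gas phase that comes to -0.5 kcal/mol.

B: Does anything interrupt the path between them?

A: The path runs in one stage.

B: Then the one bond that forms. How long is it at the saddle point?

A: The optimised structure has N8-N7 measuring 1.95 Å at the transition state. The forecast of 2.00 Å for N8-N7 came out 0.05 Å too long, which counts as a hit. Set beside that, the path ends with N8-N7 measuring 1.35 Å at the product end of the path.

B: And the electrons in those bonds? Define your terms.

A: By bond order is meant the Wiberg bond order in the IAO basis, by charge the IAO charge, at B3LYP-D3(BJ)/def2-SVP. The computed structure shows N8-N7 with a bond order of 0.47 at the transition state, C1-N2 with a bond order of 1.23 and N9-N7 with a bond order of 2.10. N8-N7 has made 39% of its change in bond order.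

B: And the look of the transition state?

A: The blind forecast that the transition state would be central does not hold: the saddle point is early.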